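`[CH:5]#[N+:3][CH2-:4].CCOC(=O)[CH:2]=[C:9](C)C>>CCOC(=O)[C@H:2]1[CH:5]=[N:3][CH2:4][C:9]1(C)C`

`C[C:5]#[N+:3][CH2-:4].CCOC(=O)[CH:2]=[C:9](C)C>>CCOC(=O)[C@@H:2]1[C:5](C)=[N:3][CH2:4][C:9]1(C)C`

One class holds both reactions shown: taken from left to right as drawn, either one is a 1,3-dipolar cycloaddition of a nitrile ylide to an alkene.

The single change between the two structures is the group on C5: a hydrogen atom in the hydrogen member, a methyl group in the methyl member. The left-hand side of each reaction holds two molecules. One is the nitrile ylide, in which C5 is triple-bonded to N3, N3 is bonded to the methylene carbon C4, and the formal charges stand on N3 and C4. The other is an ethyl ester with an alkene unit, in which C2 carries the ester group and C9 carries two methyl groups. The right-hand side of each reaction is one uncharged molecule, a five-membered ring containing one nitrogen atom. In both members, C5-C2 and C4-C9 are new bonds, and C2-C9 drops to a single bond. The triple bond between C5 and N3 is drawn as a double bond on the right-hand side. No pair of atoms bonded on the left stands unbonded on the right. The changed group sits on C5, one of the atoms whose bonds change, on both sides of each reaction.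

Only the kind of energy changes; level and medium stay B3LYP-D3(BJ)/def2-SVP and the gas phase; either member's reaction energy is a difference between the separate, relaxed molecules of the two sides: right-hand side less left-hand side; the structures of reactants and products were optimised once, at B3LYP-D3(BJ)/def2-SVP, and their harmonic frequencies come from that level too; a difference of 1.0 kcal/mol or less is too close to call; above that, the lower reaction energy is the more negative or less positive one; zero-point correction means adding, for each molecule, the energy that its harmonic vibrations keep at absolute zero.

In electronic energy the hydrogen member shows a reaction energy of -64.8 kcal/mol, the methyl member one of -66.6 kcal/mol; the methyl member's reaction energy is the lower of the two, by 1.8 kcal/mol.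

For the reaction energy in the zero-point-corrected energy the calculation returns -58.4 kcal/mol for the hydrogen member and -60.7 kcal/mol for the methyl member; the methyl member's reaction energy is the lower of the two, by 2.3 kcal/mol.

On paper, the methyl member's reaction forwards and the hydrogen member's backwards add up to an exchange, whose energy is the methyl member's reaction energy less the hydrogen member's.

The shifts from electronic energy to the zero-point-corrected energy are +6.4 kcal/mol (the hydrogen member) and +5.9 kcal/mol (the methyl member); the difference reads -1.8 kcal/mol in electronic energy and -2.3 kcal/mol in the zero-point-corrected energy and so changes by 0.5 kcal/mol.

The count for this class covers 328 pairs built from 315 reactions: signs aside, the median is 6.1 kcal/mol for a reaction energy's shift and 0.2 kcal/mol for a difference's change, and 0.4 kcal/mol bounds the change in eight pairs out of ten; of 225 pairs with a lower member in electronic energy, that member is still the lower in the zero-point-corrected energy in 219, the other one in none, and the call is too close in 6; the pairs counted for the class include this pair.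

Given a further pair from this class, take the difference in the zero-point-corrected energy to be its value in electronic energy: within 0.4 kcal/mol of that value eight times out of ten; of the 225 ranked pairs the ranking survives in 219; one reaction energy alone shifts by 6.1 kcal/mol in the median, at least double the 0.2 kcal/mol of a difference; agreement between the two settings is counted; the accuracy of the harmonic treatment is a separate matter.

For this pair the rule is off by 0.5 kcal/mol, a miss outside the 0.4 kcal/mol that covers eight pairs in ten; and the methyl member keeps the lower reaction energy from electronic energy to the zero-point-corrected energy.

How often such an estimate holds was counted on some computed cases of the class; for further cases it may hold less often.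

The electronic reaction energies are better taken from ωB97M-V/def2-TZVP, which on the same geometries gives -72.5 kcal/mol for the hydrogen member and -74.8 kcal/mol for the methyl member.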